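The first reactant, `[CH:2]#[N+:9][CH2-:3]`, is a chain of three heavy atoms. C2 carries one hydrogen and is drawn with a triple bond to the positively charged N9; C3 is a methylene end with a formal negative charge. The second reactant, `O=[N+]([O-])/[CH:6]=[CH:4]/C(F)(F)F`, is an alkene with a nitro group on C6 and a trifluoromethyl group on C4, the two groups on opposite sides of the double bond.

Each end of the three-atom chain can bond to either alkene carbon, so a five-membered ring can close in two ways. In path 1 the new bonds are C2-C6 and C3-C4, giving `O=[N+]([O-])[C@H:6]1[CH:2]=[N:9][CH2:3][C@@H:4]1C(F)(F)F`. There the carbon with the nitro group is joined to the ring carbon that is doubly bonded to nitrogen. In path 2 the new bonds are C2-C4 and C3-C6, giving `O=[N+]([O-])[C@H:6]1[CH2:3][N:9]=[CH:2][C@@H:4]1C(F)(F)F`. There the carbon with the nitro group is joined to the ring methylene. In both rings the alkene bond between C4 and C6 is drawn single, and the nitro and trifluoromethyl groups stay on neighbouring ring carbons.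

Three things are open. How close have the partners come at each saddle point? Do the two new bonds of a path keep pace with each other? How high is each barrier from the common starting point?

Path 1 comes up for inspection now. Its optimised saddle point shows 2.47 Å for C2-C6 and 2.52 Å for C3-C4 at the transition state of path 1. How far a bond has come needs a measure: bond orders are Wiberg bond orders in the IAO basis, at B3LYP-D3(BJ)/def2-SVP. By that measure the two forming bonds have made 16% of their change in bond order on average at the transition state of path 1, and at the transition state of path 1, C3-C4 and C2-C6 are about equally far along.

Path 2 pairs the ends the other way round. Here C2-C4 at the transition state of path 2, 2.44 Å, is shorter than C3-C6, 2.79 Å. In terms of bond order, the two forming bonds have made 7% of their change in bond order on average at the transition state of path 2, and at the transition state of path 2, C2-C4 and C3-C6 are about equally far along.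

Where on the way from reactants to ring do these saddle points lie? According to the calculation, the transition state is early in both paths.

Now the energies, and with them a convention: unless something else is named, an energy here is an electronic energy at ωB97M-V/def2-TZVP on geometries from B3LYP-D3(BJ)/def2-SVP in the gas phase, and a barrier is counted from the separated molecules. Both paths start from the same two molecules, so their barriers share one zero. On that scale going from path 2 to path 1 raises the barrier in electronic energy above the separated molecules at ωB97M-V/def2-TZVP//B3LYP-D3(BJ)/def2-SVP in the gas phase by 1.1 kcal/mol, from -5.6 kcal/mol to -4.5 kcal/mol. As for the verdict, path 2 is favoured over path 1, of the paths computed.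

Do the two rings differ in energy? For the products, the reaction energy in electronic energy between the separate, relaxed molecules of the two sides at ωB97M-V/def2-TZVP//B3LYP-D3(BJ)/def2-SVP in the gas phase on path 2, -82.2 kcal/mol, and that on path 1, -82.2 kcal/mol, are about the same.

What, then, sets the two saddle points apart? One measure is the progress of the forming bonds: the mean share of their change in bond order that the two forming bonds have made at the transition state of path 2, 7%, is smaller than that at the transition state of path 1, 16%. Another is how evenly all the changing bonds move, and here the synchronicity at the transition state of path 2, 0.71, is smaller than that at the transition state of path 1, 0.93.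

Does the order of the barriers remain when the energies are taken at the level of the geometries themselves? There, the barrier in electronic energy above the separated molecules at B3LYP-D3(BJ)/def2-SVP in the gas phase on path 1, -7.7 kcal/mol, is higher than that on path 2, -8.8 kcal/mol.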